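In `CN[C:3](=O)[C:6](C)(O)[C-:1]=[NH2+:5]>>CN[C:3](=O)/[C:1]([NH2:5])=[C:6](\C)O`, the bond to make is C3-C1 and the bond to break is C3-C6. In this step, as in every member of its class, a carbon-carbon bond forms, a carbon-carbon bond breaks, a carbon-carbon single bond becomes a double bond and a carbon-nitrogen double bond becomes a single bond; the members are steps that start from one molecule, all from a public data set and recomputed here. The sorting looks at the changing bonds and at which of them share an atom, at nothing beyond in the molecule; the members hold up to 10 non-hydrogen atoms.

What are you looking at in the reactant? Take C6 as your starting point: it carries four groups, namely a methyl group, a hydroxyl group, the amide carbon C3 and C1. C3 is a carbonyl carbon, and its nitrogen bears one methyl group and one hydrogen. And C1? It has just two neighbours, C6 and N5, it bears no hydrogen, and it has a formal negative charge. N5 is double-bonded to C1, bears two hydrogens and has a formal positive charge.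

What does the amide group do in this step? You can see it shift from C6 to C1. C1-C6 rises to a double bond, and C1-N5 drops to a single bond. At the saddle point, C1, C3 and C6 form a three-membered ring, and N5 lies outside it. What is new in the product? C1 now bears the amide group and an amino group, and its double bond runs to C6, which keeps the methyl and hydroxyl groups; both formal charges are gone.

Geometries from B3LYP-D3(BJ)/def2-SVP; on them electronic energies in the gas phase, barriers from the minimum at the reactant end of the path. +2.3 kcal/mol: by so much this step's barrier moves from B3LYP-D3(BJ)/def2-SVP, 22.7 kcal/mol, to ωB97M-V/def2-TZVP, 25.0 kcal/mol. In its class, 137 steps computed alike, the same change comes to +3.5 kcal/mol in the median and to between +1.8 kcal/mol and +5.4 kcal/mol in eight of ten: this step lies inside that span. For a next step computed alike expect the barrier at ωB97M-V/def2-TZVP within 1.9 kcal/mol of its barrier at B3LYP-D3(BJ)/def2-SVP plus the class's median: the sum lay that near in eight of ten or more of the steps counted. If nothing is added, this step's barrier at B3LYP-D3(BJ)/def2-SVP is 2.3 kcal/mol off the one at ωB97M-V/def2-TZVP; once the median is added the distance is 1.2 kcal/mol (the sum: 26.2 kcal/mol): within the allowance. This step belongs to the 137 steps counted.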